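In `C=C1[CH-:4][C@@H:2](N)[N+:8]1=C>>C=C(/[CH:4]=[CH:2]/N)[N:8]=C`, C2 carries an amino group and a hydrogen, and its two other neighbours are N8 and C4. A class here gathers steps in which the same bonds change; in this step a carbon-nitrogen bond breaks and a carbon-carbon single bond becomes a double bond; its fellow members are steps that start from one molecule, from a public data set, recomputed here. In the steps of one class the same bonds change and the same ones share an atom; the members have at most 10 non-hydrogen atoms. The reactant is a four-membered ring made up of N8, C2, C4 and one unlabelled carbon, which links C4 to N8 and bears an exocyclic methylene group. N8 carries a formal positive charge and, besides its two ring bonds, a double bond to a second exocyclic methylene group. C4 carries a formal negative charge and one hydrogen. C2 is a stereocentre as drawn. C2 is bonded to both C4 and N8, so it is the atom shared by the two bonds that change. The C2-N8 bond breaks and the ring opens; C4-C2 rises to a double bond. The product is an open chain with that new double bond drawn trans: C2 bears the amino group and a hydrogen, and C4 bears a hydrogen and the carbon that holds the methylene group and N8. N8 has no formal charge and is an imine nitrogen, with one single bond and one double bond to carbon. Both barriers count from the minimum at the reactant end of the path, at B3LYP-D3(BJ)/def2-SVP, with geometries and harmonic frequencies of that level, as an ideal gas at 298.15 K and 1 atm; in this class one molecule passes through the saddle point. A Gibbs free energy of activation adds to the electronic barrier the changes in zero-point energy, thermal enthalpy and, times minus the temperature, entropy. For this step the calculation gives 1.1 kcal/mol in electronic energy and 0.6 kcal/mol in free energy: its correction is -0.5 kcal/mol. Counted over 74 of the class's steps, the correction has a median of -1.0 kcal/mol; the middle four fifths reach from -1.6 kcal/mol to -0.5 kcal/mol; the step told here lies at the upper end of that range. An estimate for a further step of the class: its electronic barrier with 1.0 kcal/mol taken off, give or take 0.6 kcal/mol; at least four counted steps in five bear that out. For this step the median correction gives 0.1 kcal/mol, the computed barrier 0.6 kcal/mol: a gap of 0.5 kcal/mol, inside the margin.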